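What is the barrier for `n1cnc(c2c1n([C@H]([c:10]1[cH:2][cH:11][cH:1][c:4]([O:9][C:5](C)([CH:12]=[CH2:8])C)[cH:13]1)C)cn2)O>>[CH:11]1=[CH:1][C:4](=[O:9])[C@@H:13]([CH2:8][CH:12]=[C:5](C)C)[C:10]([C@H](C)n2cnc3c2ncnc3O)=[CH:2]1`, and how far have the changing bonds moved at its transition state?

The forecaster reasoned that the step would have to pay for giving up the benzene ring. It reasoned that little driving force would reach the transition state, and it concluded that the barrier would stay high for that reason. The forecaster argued that the two methyl groups on C5 would weaken the carbon-oxygen bond. It expected them to stabilise positive character developing at C5, and it expected the barrier to come down as a result. The forecaster judged that the new double bond at C5 would help further. The forecaster pictured a transition state dissociative in character. It expected bond breaking to run ahead of bond making. It reasoned that C5-O9 should be stretched a good deal because a tertiary carbon-oxygen bond should be weak. It also reasoned that C8-C13 should be long at the transition state because forming that bond would be hindered and would cost the ring.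

Now let us read the drawing for ourselves. In the reactant, O9 joins the ring carbon C4 to C5, and C5 carries two methyl groups and a vinyl group made of C12 and C8. The ring carbon C13 sits between C4 and C10, and C10 carries the other substituent. Going over to the product, C5-O9 breaks and C8-C13 forms. O9-C4 turns into a double bond, C12-C5 becomes double, and C8-C12 drops to a single bond.

In kind, the step is the Claisen rearrangement of an allyl aryl ether.

The source of the energies and coordinates is a neural network potential named OrbMol v2.

Energies are gas-phase electronic energy, counted from the minimum at the start of the path, where nothing else is named.

So how high is this step? The calculation arrives at a barrier that comes to 36.4 kcal/mol, and the blind guess of 31.0 kcal/mol for the barrier turned out 5.4 kcal/mol too low. Beside this barrier stands a reaction energy of 11.9 kcal/mol from the first minimum to the last. The path began from a single starting conformer.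

Let us turn to the bonds themselves. Bond orders are Wiberg values, computed with GFN2-xTB.

Take the carbon-oxygen bond that breaks. This bond appears as C5-O9 at 1.45 Å at the reactant end. Next comes C5-O9 at 2.17 Å at the transition state, and the guess of 2.35 Å for C5-O9 ended up 0.18 Å too long. The same structure carries a bond order of 0.24 for C5-O9.

Now look at the neighbouring bonds in that one structure. The oxygen and its ring carbon show a bond order of 1.47 for O9-C4. The three carbons of the allyl unit show a bond order of 1.42 for C12-C5 and a bond order of 1.47 for C8-C12. At the ring carbon under attack we find a bond order of 1.19 for C4-C13 and a bond order of 1.25 for C10-C13. Across the ring we find a bond order of 1.61 for C1-C11 and a bond order of 1.56 for C2-C10.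

There remains the bond that forms. The calculation places C8-C13 at 1.57 Å at the path's product end. Its strength at the saddle point comes to a bond order of 0.34 for C8-C13 at the saddle. The computed structure has C8-C13 at 2.18 Å at the saddle point, and the guess of 2.50 Å for C8-C13 ended up 0.32 Å too long. The potential stands in for ωB97M-V/def2-TZVPD. To match DFT on steps of this kind, the energy of the saddle point was lowered by three tenths of a kcal/mol.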